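The forecaster thought of one thing on seeing the structures. I write the drawing down: `C[C@@]1([C@@H]2CCC=C(C)[C@]2(CC[C@@H]1C)C)C[c:9]1[cH:5][c:1](c(cc1O)Sc1ccccc1)O.[CH3:4]>>C1C[C@@]2(C)[C@H]([C@@]([C@H]1C)(C[C:9]1[C@H:5]([C:1](C(Sc3ccccc3)=CC=1O)O)[CH3:4])C)CCC=C2C`. The forecaster reasoned that a methyl radical would add to a ring carbon.

In kind, the step is an addition of a small carbon radical to a ring carbon of a six-membered aromatic ring.

I read the labels and commit to them. C4 is the methyl carbon. C5 is a ring carbon with one hydrogen. Its ring neighbours are C1, which bears a hydroxyl group, and C9, which bears the methylene of the side chain. The one new bond is C5-C4. In the product C5-C1 and C9-C5 are drawn as single bonds. C5 carries a hydrogen and a methyl group there, and C1 is the drawn radical centre.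

Now the height of the barrier. The forecaster reasoned that the new sigma bond should make the step exothermic. The forecaster argued that the lost aromatic stabilisation would still give an intrinsic barrier. The forecaster judged methyl addition to simple benzene rings to be the yardstick. The forecaster pictured the spin gathering on C1, C9 and the carbon para to C5. The hydroxyl group and the alkyl group on those carbons should each help the forming radical slightly. Polar help should be slight, because the forecaster thought the methyl radical close to neutral. The phenylthio group and the second hydroxyl group should matter little. The large side chain should hinder the small radical only somewhat. Dispersion attraction might trim the electronic barrier slightly. The forecaster concluded that the barrier should lie slightly below that of benzene. The forecaster reasoned that such an addition would have an early transition state, and that C5-C4 would be long there.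

I need energies now: barriers count from the separate molecules, as gas-phase electronic energy. The neural network potential OrbMol v2 supplied both geometries and energies.

I take the overall energy of the step first, a reaction energy of -20.2 kcal/mol, between the separate, relaxed molecules of both sides. The height comes next, and the calculation puts it at a 6.1 kcal/mol barrier. The blind guess of 8.0 kcal/mol for the barrier lies 1.9 kcal/mol over the calculated value. The barrier belongs to a single starting conformer.

On to the geometry. I begin with the two ring bonds at C5, taking C5-C1 measuring 1.38 Å at the reactant end of the path, beside C9-C5 of length 1.39 Å at the reactant end of the path. I then write down C5-C1 measuring 1.41 Å in the transition structure, beside a C9-C5 distance of 1.41 Å in the transition structure. The third picture gives C5-C1 of length 1.49 Å in the path's last minimum, beside C9-C5 at 1.51 Å at the path's product end.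

Now the new bond. The computed structure shows a C5-C4 distance of 1.55 Å at the end of the path. The saddle point on the same bond has C5-C4 at 2.20 Å at the transition state. The guess of 2.30 Å for C5-C4 is 0.10 Å longer than the calculated value. The potential was trained to match ωB97M-V in def2-TZVPD. The energy of the separated reactants was raised by four tenths of a kcal/mol, to agree with DFT on related steps.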